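`C[Si-:6](C)[S@H+:2]CCc1ccc(Cl)cc1`

The bonds to be made and broken are Si6-H2 and S2-H2, in this reaction: `C[Si-:6](C)[S@H+:2]CCc1ccc(Cl)cc1>>C[SiH:6](C)[S:2]CCc1ccc(Cl)cc1`. As drawn, from left to right, this step is a shift of a hydrogen from sulfur to silicon in the Lewis adduct of a silylene with a single thiol molecule, the second half of the insertion into the S-H bond, computed in the gas phase.

What does the reactant `C[Si-:6](C)[SH+:2]CCc1ccc(Cl)cc1` hold at its reacting atoms? Si6 carries two methyl groups, a bond to S2 and a formal negative charge. S2 carries a formal positive charge and three bonds: to Si6, to H2 and to a two-carbon chain. That chain ends in a benzene ring with chlorine para to the point of attachment.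

Which bond goes, and which one replaces it? The S2-H2 bond breaks, and H2 passes to the neighbouring silicon, where the Si6-H2 bond forms.

What is new in the product `C[SiH:6](C)[S:2]CCc1ccc(Cl)cc1`? Si6 now bears the former H2 and has four bonds. S2 now bears two bonds, and both reacting atoms are formally neutral.

Counted from the reactant at its lowest located minimum: electronic energies, gas phase, geometries from B3LYP-D3(BJ)/def2-SVP throughout. From B3LYP-D3(BJ)/def2-SVP to B3LYP-D3(BJ)/def2-TZVP this step's barrier goes from 9.6 kcal/mol to 10.5 kcal/mol: by +0.9 kcal/mol. The class's own record, 141 steps computed alike: a median move of +1.1 kcal/mol, eight of ten from +0.3 kcal/mol to +1.5 kcal/mol: this step lies inside that span. Take the barrier at B3LYP-D3(BJ)/def2-SVP of a next step computed alike and add the median of its class; the barrier at B3LYP-D3(BJ)/def2-TZVP should lie within 0.8 kcal/mol of that: for eight of ten or more of the counted steps the allowance was enough. By themselves this step's two barriers differ by 0.9 kcal/mol; the sum with the median, 10.7 kcal/mol, is 0.2 kcal/mol off, within the allowance. This step belongs to the 141 steps counted.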